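Right, what do I have? Two partners. One is `C1CC[S:6]C1`. It is a saturated ring of five atoms. S6 is the one heteroatom in that ring. A ring carbon sits on each side of S6, and S6 carries no other group.

The other partner is `COC(=O)[CH2:8][Cl:2]`. I read it from the reacting end. C8 is a methylene carbon. It carries two hydrogens, Cl2 and the carbonyl carbon of the methyl ester group. The ester group stands right next to C8. Cl2 has one bond, to C8. Neither partner carries a formal charge as drawn.

Now the whole change as drawn: `C1CC[S:6]C1.COC(=O)[CH2:8][Cl:2]>>COC(=O)[CH2:8][S+:6]1CCCC1.[Cl-:2]`.

The step drawn here, read from left to right, is a bimolecular alkylation of a sulfide by an alkyl halide to a sulfonium salt.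

I compare the two sides atom by atom. S6 now has three carbon neighbours: the two ring carbons and C8. It carries a formal plus charge. Cl2 stands alone as an anion with a formal minus charge. The ring stays whole, and the ester group stays as it was. Two bonds change. S6-C8 forms. C8-Cl2 breaks. Both bonds meet at C8. C8 is the atom I keep in view.

That settles the drawing. Next I fix the terms for the numbers. Barriers are counted from the complex of the two partners; unless something else is named they are given in electronic energy, in a conductor-like polarizable continuum model of acetonitrile, at B3LYP-D3(BJ)/ma-def2-SVP (with p functions on hydrogen); the geometries were optimised in that medium too. By bond order is meant the Wiberg bond order in the IAO basis, by charge the IAO charge. The path runs in one stage.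

I take the atoms S6, C8 and Cl2. In the calculation, at 3% of the stretch of the path in which the bonds change the electronic energy at B3LYP-D3(BJ)/ma-def2-SVP (with p functions on hydrogen) in a conductor-like polarizable continuum model of acetonitrile is 3.7 kcal/mol above the complex of the two partners, with S6-C8 at 2.88 Å (bond order 0.06), C8-Cl2 at 1.89 Å (0.88).

How high is the barrier of the step that makes S6-C8 and breaks C8-Cl2? For this step the calculation gives a 13.1 kcal/mol barrier in electronic energy above the complex of the two partners at B3LYP-D3(BJ)/ma-def2-SVP (with p functions on hydrogen) in a conductor-like polarizable continuum model of acetonitrile. Beside it stands a 21.5 kcal/mol barrier in electronic energy above the complex of the two partners at ωB97M-V/def2-TZVP//B3LYP-D3(BJ)/ma-def2-SVP (with p functions on hydrogen) in a conductor-like polarizable continuum model of acetonitrile.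

Where does the transition state lie? The transition state comes at 46% of the stretch of the path in which the bonds change. Judged by how far the bond changes have come at the transition state, 47% on average (under 40% early, over 60% late), the transition state is central; the per cent of the stretch says where it lies on the way, which is another measure.

I turn to S6-C8 and C8-Cl2 at the transition state. Along the computed path, at 46% of the stretch of the path in which the bonds change the electronic energy at B3LYP-D3(BJ)/ma-def2-SVP (with p functions on hydrogen) in a conductor-like polarizable continuum model of acetonitrile is 13.1 kcal/mol above the complex of the two partners, with S6-C8 at 2.45 Å (bond order 0.40), C8-Cl2 at 2.33 Å (0.45).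

The point at 46% of that stretch is not the path's end: its energy stands 22.6 kcal/mol above the minimum at the product end of the path. The step has a reaction energy of -9.5 kcal/mol in electronic energy between the minima at the two ends of the path at B3LYP-D3(BJ)/ma-def2-SVP (with p functions on hydrogen) in a conductor-like polarizable continuum model of acetonitrile.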